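The bonds of this step change in a ring of five atoms at the transition state, and the reaction as drawn is `C/[C:7](C1OCCO1)=[S+:6]\[O-:9].CC(=O)[C:2]#[CH:8]>>CC(=O)[C:2]1=[CH:8][O:9][S:6][C@@:7]1(C)C1OCCO1`. Two partners stand on the left. In the one, C7 carries a methyl group and a dioxolane ring, attached through the ring carbon that lies between the two oxygens, and C7 is double-bonded to S6. S6 carries O9, and as drawn S6 has a formal plus charge and O9 a formal minus charge. That makes a chain of three atoms, carbon, sulfur, oxygen, with C7 at one end and O9 at the other. The second partner is a short alkyne, with C2 and C8 joined by a triple bond. C2 carries the acetyl group and C8 carries the terminal hydrogen. The chain has two ends and the alkyne has two ends. Which end goes to which? The drawn product answers that: C7 is bonded to C2, the carbon with the acetyl group, and O9 is bonded to C8, the carbon with the hydrogen. Two bonds form, C7-C2 and O9-C8. C7-S6 drops to a single bond. C2 and C8 stay joined by a double bond, which stands next to the acetyl carbonyl. S6 and O9 stay bonded to each other, and the drawn product has no formal charges. C7 ends up with four single bonds, to the methyl group, the dioxolane ring, S6 and C2, and it is a stereocentre. How high is the barrier to this step?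

No structure was relaxed in a solvent: each number there rests on single points at the gas-phase geometries and is set against the gas phase; energies are electronic, at B3LYP-D3(BJ)/def2-SVP, the barrier counted from the complex of the two partners; 0.5 kcal/mol or less counts as about the same. The calculation finds for this step a barrier of 17.0 kcal/mol in the gas phase. In acetonitrile the conductor-like model raises the barrier by 0.6 kcal/mol and SMD raises it by 0.2 kcal/mol: the second counts as about the same as in the gas phase. In toluene the conductor-like model raises the barrier by 0.4 kcal/mol and SMD raises it by 0.1 kcal/mol: both count as about the same as in the gas phase. Acetonitrile and toluene leave the barrier about where the other does, 0.2 kcal/mol apart, both in the conductor-like model. The charges are IAO charges. The labelled atoms are C7, S6 and O9 of the carbon-sulfur-oxygen chain and C2 and C8 of the alkyne: C7-C2 and O9-C8 form, C7-S6 drops to a single bond, and C2-C8 is a triple bond on the left and a double bond on the right. Signs aside, the labelled atoms bear 0.50 e less charge at the transition state than at the reactant end of the path. In every 100 steps computed alike whose labelled atoms bear over 0.10 e less charge, signs aside, at the transition state, acetonitrile in the conductor-like model lowers the barrier in 31, raises it in 33 and leaves it about the same in 36: this step belongs to the 33 with the higher barrier; in SMD acetonitrile leaves this step's barrier about the same. Oxidised sulfur needs a larger basis than def2-SVP. For steps of this kind the more reliable ωB97M-V/def2-TZVP puts the gas-phase barrier about 7 kcal/mol higher than B3LYP-D3(BJ)/def2-SVP does, which would make it about 24 kcal/mol for this step.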